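`CCC/[C:7](C)=[S+:5]/[O-:6].c1coc(C[C:2]#[CH:3])n1`

Start with the ring of five atoms in which the bonds change: C7, S5, O6, C2 and C3, in `CCC/[C:7](C)=[S+:5]/[O-:6].c1coc(C[C:2]#[CH:3])n1>>CCC[C@@:7]1(C)[S:5][O:6][C:2](Cc2ncco2)=[CH:3]1`. The step drawn here, read from left to right, is a 1,3-dipolar cycloaddition of a sulfine (a thiocarbonyl oxide) to an alkyne.

The left side, partner by partner. The sulfine is `CCC/[C:7](C)=[S+:5]/[O-:6]`. Its carbon, C7, carries a methyl group and a propyl group and is drawn double-bonded to S5. S5 holds the formal positive charge and is joined to O6, which holds the formal negative charge. That chain, C7 to S5 to O6, brings three of the ring atoms. The alkyne is `[CH:3]#[C:2]Cc1ncco1`. C3 is its terminal carbon and carries its hydrogen; C2 is the inner alkyne carbon and carries the methylene link to the oxazole ring. That pair brings the other two ring atoms.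

The right side is `CCC[C@:7]1(C)[CH:3]=[C:2](Cc2ncco2)[O:6][S:5]1`. Two bonds form, C7-C3 and O6-C2, and the ring closes. Walking round it: C7 to S5, S5 to O6, O6 to C2, C2 to C3, C3 back to C7. C7-S5 drops to a single bond, and C7 now carries four single bonds, to the methyl group, the propyl group, S5 and C3. C3-C2, triple on the left, is drawn double on the right, with the hydrogen still on C3 and the methylene link still on C2. The formal charges on S5 and O6 are gone from the drawing.

Numbers next. One convention for all of them: what follows is electronic energy at B3LYP-D3(BJ)/def2-SVP in the gas phase wherever nothing else is named, with each barrier counted from the complex of the two partners. For the bonds, the bond orders are of Wiberg's kind, in the IAO basis and the charges are IAO charges.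

Look at C7-C3 and O6-C2: at 3% of the stretch of the path in which the bonds change the electronic energy at B3LYP-D3(BJ)/def2-SVP in the gas phase is 13.7 kcal/mol above the complex of the two partners, with C7-C3 at 2.56 Å (bond order 0.07), O6-C2 at 2.55 Å (0.06). Keep the same two pairs in view, C7 with C3 and O6 with C2.

Where does the transition state lie? The transition state comes at 36% of the stretch of the path in which the bonds change. How high does that saddle point stand? The calculation finds a barrier in electronic energy above the complex of the two partners at B3LYP-D3(BJ)/def2-SVP in the gas phase that comes to 22.7 kcal/mol. Beside it stands a barrier in electronic energy above the complex of the two partners at ωB97M-V/def2-TZVP//B3LYP-D3(BJ)/def2-SVP in the gas phase that comes to 27.9 kcal/mol. How far have the bond changes come at that point? Judged by how far the bond changes have come at the transition state, 31% on average (under 40% early, over 60% late), the transition state is early; the per cent of the stretch says where it lies on the way, which is another measure. Along the path the bonds change in one stage.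

Back to C7-C3 and O6-C2: at 52% of the stretch of the path in which the bonds change the electronic energy at B3LYP-D3(BJ)/def2-SVP in the gas phase is 17.9 kcal/mol above the complex of the two partners, with C7-C3 at 1.96 Å (bond order 0.62), O6-C2 at 2.06 Å (0.47). The point at 52% of that stretch is not the path's end: its energy stands 69.5 kcal/mol above the minimum at the product end of the path. In the calculation, the step has a -51.6 kcal/mol reaction energy in electronic energy between the minima at the two ends of the path at B3LYP-D3(BJ)/def2-SVP in the gas phase. A basis as small as def2-SVP describes oxidised sulfur poorly. This step's reaction energy is better taken from ωB97M-V/def2-TZVP, which on the same geometries gives -45.1 kcal/mol.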